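`c1c2c(c([C@@H](c3[c:2]c(OC[CH:9]=[CH2:5])c(OC)c(OC)c3)O)c(C(OCC)=O)[nH]2)cc(c1)OC`

The bonds at stake are C9-C2 and C5-C9, in this step: `c1c2c(c([C@@H](c3[c:2]c(OC[CH:9]=[CH2:5])c(OC)c(OC)c3)O)c(C(OCC)=O)[nH]2)cc(c1)OC>>COc1cc2c(cc1)[nH]c(C(OCC)=O)c2[C@H](O)c1[c:2]2c(OC[C@@H:9]2[CH2:5])c(OC)c(OC)c1`. C9-C2 forms, and C5-C9 drops to a single bond. As drawn, no bond breaks.

The step is an attack of an aryl radical on an allyl group that closes a five-membered ring.

What stands around the reacting atoms? C2 is a ring carbon with an open valence. It sits between the ring carbon that bears the allyl ether oxygen and the ring carbon that carries the alcohol carbon. C9 is the inner carbon of the allyl double bond and is joined to the oxygen-bound methylene. C5 is the terminal methylene.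

Which atoms make up the new ring? They are C2, C9, the oxygen-bound methylene, the ether oxygen and the ring carbon bearing that oxygen. C5 lies outside this ring, and in the product it is a methylene end with the open valence.

How close do C9 and C2 stand at the saddle point? The calculation returns C9-C2 of length 2.31 Å at the saddle, and the product has C9-C2 at 1.53 Å at the product end of the path.

What happens to C5-C9 across these structures? The optimised geometries have C5-C9 at 1.32 Å at the reactant end of the path, a C5-C9 distance of 1.34 Å at the saddle and a C5-C9 distance of 1.49 Å in the path's last minimum.

What is the barrier, and what is the energy of the whole step? For the energies, gas-phase electronic energy is meant, measured from the reactant-side minimum. Both energies and geometries were taken from a neural network potential named OrbMol v2. This step has a barrier that comes to 2.4 kcal/mol. For the step as a whole, the computation gives a reaction energy that comes to -34.3 kcal/mol from one end of the path to the other. The path was traced from one starting conformer. The potential imitates ωB97M-V with def2-TZVPD.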